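Two bonds are at stake in `CC(=O)O[C:3](=[CH2:8])[CH2:6][O:5][S@@:4](=O)C(C)(C)C>>CC(=O)O[C:3]([CH2:8][S:4](=O)(C(C)(C)C)=[O:5])=[CH2:6]`: C8-S4 has to be made and C6-O5 has to be broken. The step drawn here, read from left to right, is a [2,3] rearrangement of an allyl sulfinate to an allyl sulfone. The starting molecule `[CH2:8]=[C:3]([CH2:6][O:5][S@@:4](=O)C(C)(C)C)OC(C)=O` is built on a three-carbon chain, with C8 as a terminal methylene doubly bonded to C3. C3 carries an acetoxy group through its ester oxygen, and its other neighbour is the methylene C6. C6 is tied through O5 to the sulfur S4, which also bears a tert-butyl group and a doubly bonded oxygen; S4 is drawn as a stereocentre. At the saddle point the reacting atoms C8, C3, C6, O5 and S4 form a ring of five atoms. C3-C6 rises to a double bond, C8-C3 drops to a single bond, and O5-S4 rises to a double bond. In the product `[CH2:6]=[C:3]([CH2:8][S:4](=O)(=[O:5])C(C)(C)C)OC(C)=O`, C6 is the terminal methylene and S4 bears two doubly bonded oxygens, the tert-butyl group and C8. Geometries from B3LYP-D3(BJ)/def2-SVP; on them electronic energies in the gas phase, barriers from the reactant at its lowest located minimum. At B3LYP-D3(BJ)/def2-SVP this step's barrier is 36.0 kcal/mol, at ωB97M-V/def2-TZVP 38.1 kcal/mol: a move by +2.1 kcal/mol. In its class 98 steps are computed alike, median move +0.7 kcal/mol; eight of ten are found in the span from -0.7 kcal/mol to +1.6 kcal/mol: this step lies over the upper end of that span. The median move of the class, +0.7 kcal/mol, falls short of the allowance in size, so the allowance weighs more; the class's median added to the barrier at B3LYP-D3(BJ)/def2-SVP estimates the barrier at ωB97M-V/def2-TZVP for a next step computed alike, 1.4 kcal/mol being the allowance: for eight of ten or more of the counted steps the allowance was enough. Before anything is added, this step's two barriers stand 2.1 kcal/mol apart; once the median is added the distance is 1.4 kcal/mol (the sum: 36.7 kcal/mol): within the allowance; the allowance is the greater distance from the median to an end of the span, so a step past the end nearer the median may still lie within it. The 98 steps counted do not include this step.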